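`CCC[C@H](C)[CH:4]=[O+:6][BH-:8](C)C`

In the reactant, B8 carries two methyl groups and the hydrogen H8, and it is bonded to O6. B8 bears a formal negative charge and O6 a formal positive charge. O6 is double-bonded to C4, which holds one hydrogen and a branched alkyl chain with its stereocentre on the attached carbon. The reaction as drawn is `CCC[C@H](C)[CH:4]=[O+:6][BH-:8](C)C>>CCC[C@H](C)[CH2:4][O:6][B:8](C)C`. As drawn, from left to right, this step is a hydride shift from boron to carbon in the Lewis adduct of a borane and a carbonyl compound. Comparing the two sides, H8-C4 forms, B8-H8 breaks and C4-O6 drops to a single bond, and the right-hand side carries no formal charges.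

From these structures one would expect an easy shift with a low barrier. The forecaster thought the positive charge on oxygen would make C4 strongly electrophilic. It reasoned that the coordination would already hold the hydride close to C4. The forecaster thought the methyl groups on boron would weaken the adduct and free the hydride, and it reasoned that these effects would roughly cancel. One would also expect the reaction to be strongly downhill. The forecaster reasoned that a weak dative bond and a boron-hydrogen bond would be exchanged for a strong boron-oxygen bond and a carbon-hydrogen bond. It judged that pi donation from oxygen would compensate for the lost carbonyl pi bond.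

A convention is needed before any energy: energies are given in electronic energy at ωB97M-V/def2-TZVP//B3LYP-D3(BJ)/def2-SVP in the gas phase and a barrier is counted from the reactant at its lowest located minimum, unless something else is named. For the climb to the saddle point, the calculation finds a barrier of 12.7 kcal/mol at ωB97M-V/def2-TZVP//B3LYP-D3(BJ)/def2-SVP in the gas phase, in electronic energy, above the reactant at its lowest located minimum. The blind forecast of 9.0 kcal/mol for the barrier in electronic energy above the reactant at its lowest located minimum at ωB97M-V/def2-TZVP//B3LYP-D3(BJ)/def2-SVP in the gas phase lies 3.7 kcal/mol under the calculated value.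

This same saddle point can be quoted in other kinds of energy. The first entry on that ladder is a barrier of 12.0 kcal/mol at ωB97M-V/def2-TZVP//B3LYP-D3(BJ)/def2-SVP in the gas phase, in electronic energy with zero-point energy, above the reactant at its lowest located minimum. Next comes a barrier of 11.6 kcal/mol at ωB97M-V/def2-TZVP//B3LYP-D3(BJ)/def2-SVP in the gas phase, in enthalpy, above the reactant at its lowest located minimum. The ladder then reaches a barrier of 13.1 kcal/mol at ωB97M-V/def2-TZVP//B3LYP-D3(BJ)/def2-SVP in the gas phase, in free energy (harmonic, 1 atm), above the reactant at its lowest located minimum. The standard state of a free energy names the reference to which each species is held, a fixed pressure for a gas and a fixed concentration for a dissolved species. On the concentration scale, the harmonic treatment gives a barrier of 13.1 kcal/mol at ωB97M-V/def2-TZVP//B3LYP-D3(BJ)/def2-SVP in the gas phase, in free energy (harmonic, 1 M), above the reactant at its lowest located minimum. The treatment of the low modes then brings a barrier of 12.7 kcal/mol at ωB97M-V/def2-TZVP//B3LYP-D3(BJ)/def2-SVP in the gas phase, in free energy (low modes after Grimme, 1 atm), above the reactant at its lowest located minimum. Its counterpart on the concentration scale is a barrier of 12.7 kcal/mol at ωB97M-V/def2-TZVP//B3LYP-D3(BJ)/def2-SVP in the gas phase, in free energy (low modes after Grimme, 1 M), above the reactant at its lowest located minimum.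

The step ends at `CCC[C@H](C)[CH2:4][O:6][B:8](C)C`, where C4 is a methylene carbon bonded to O6 and O6 is bonded to B8. The optimised path has a reaction energy of -46.1 kcal/mol at B3LYP-D3(BJ)/def2-SVP in the gas phase, in electronic energy, between the minima at the two ends of the path. The path also has a reaction energy of -45.9 kcal/mol at ωB97M-V/def2-TZVP//B3LYP-D3(BJ)/def2-SVP in the gas phase, in electronic energy, between the minima at the two ends of the path. The step carries a reaction energy of -43.9 kcal/mol at ωB97M-V/def2-TZVP//B3LYP-D3(BJ)/def2-SVP in the gas phase, in electronic energy, between the reactant and the product, each at its lowest located minimum. The blind forecast of -30.0 kcal/mol for the reaction energy in electronic energy between the reactant and the product, each at its lowest located minimum at ωB97M-V/def2-TZVP//B3LYP-D3(BJ)/def2-SVP in the gas phase lies 13.9 kcal/mol over the calculated value.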